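What does the step `c1n[cH:8][n:3][n:9][cH:1]1.c1cncc(C[C:5]#[CH:6])c1>>c1cncc(C[c:5]2[cH:8]nc[cH:1][cH:6]2)c1.[N:9]#[N:3]` do to its bonds, and what barrier does it carry? In the triazine, C8 bears one hydrogen and stands between N3 and the third ring nitrogen, while C1 bears one hydrogen and stands between N9 and an unlabelled ring carbon. In the alkyne, C6 is the terminal carbon with one hydrogen, and C5 carries a methylene group that links it to a pyridine ring at the ring carbon meta to the nitrogen. As drawn, from left to right, this step is a Diels-Alder reaction of a triazine or pyridazine with an alkyne in which dinitrogen leaves in the same kinetic step. From the saddle point the path followed at this level leads down to the aromatic ring and dinitrogen; at the bicyclic adduct's geometry, far below the saddle point, it crosses a nearly flat shelf, falling only a little, without stopping at a minimum: on this path cycloaddition and loss of dinitrogen are one step.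

C1 and C8 lie para to each other in the triazine ring. Two bonds form: C1-C6 joins the terminal alkyne carbon to the ring carbon beside the unlabelled carbon, and C8-C5 joins the methylene-bearing alkyne carbon to the ring carbon beside the third nitrogen. Two bonds break, C1-N9 and N3-C8, and they free N9 and N3 as dinitrogen, a triple-bonded molecule. C1, C8, the third nitrogen and the unlabelled carbon close a new six-membered ring with C5 and C6, a new pyridine, and the alkyne's triple bond C6-C5 becomes one of its ring bonds. In that ring the nitrogen has C8 on one side and the unlabelled carbon on the other; C5 lies between C8 and C6, and C6 between C5 and C1. The product is two pyridine rings linked by one methylene group, each attached at the ring carbon meta to its nitrogen.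

The zero of every barrier is the separated molecules; one level serves throughout, B3LYP-D3(BJ)/def2-SVP, and the energies are electronic; the structures are the gas-phase ones throughout, and a solvent model is laid on them in single-point calculations. The barrier of this step is 19.2 kcal/mol in a conductor-like polarizable continuum model of acetonitrile, 20.6 kcal/mol in the SMD (solvation model based on density) continuum model of acetonitrile; the shift with the change of model is +1.4 kcal/mol. Taking the 208 counted steps of the class together, the barrier shifts by a median of +0.9 kcal/mol, in eight of ten steps by +0.4 kcal/mol to +1.4 kcal/mol; this step belongs to those counted and lies at the upper edge of that span. Where a further step of this class comes in, the estimate of the barrier in the SMD model of acetonitrile is the value in the conductor-like model of acetonitrile plus 0.9 kcal/mol, the margin being 0.5 kcal/mol (so far does the span reach from its median); the margin is on the shift alone, not on how true either model is; with 0.5 kcal/mol of margin on 0.9 kcal/mol, eight cases of ten share the sign of the shift, while its size runs from +0.4 kcal/mol to +1.4 kcal/mol. This step's barrier by the rule is 19.2 kcal/mol plus 0.9 kcal/mol, which is 20.1 kcal/mol; computed in the SMD model of acetonitrile, the barrier is 20.6 kcal/mol, a distance of 0.5 kcal/mol, inside the margin; the barrier in the conductor-like model of acetonitrile, left as it is, lies 1.4 kcal/mol from the value computed in the SMD model of acetonitrile.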